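All four paths start from the same two molecules, the diene `CC/[CH:9]=[CH:5]/[CH:2]=[CH2:8]` and the ketone `C=CC(=O)[CH:1]=[CH2:3]`. In the diene, C9 carries the ethyl group and C8 is the methylene end. In the ketone, C1 carries the carbonyl group and C3 is the methylene end of the vinyl group that reacts, while the second vinyl group stays as drawn in every product. What is common to all four can be read off the drawings. Two new carbon-carbon bonds close a six-membered ring, C2-C5 rises to a double bond, and C8-C2, C5-C9 and C1-C3 each drop to a single bond.

Where, then, is the fork? It lies in which ends join, and in a pair of names. The exo ortho path runs as `CC/[CH:9]=[CH:5]/[CH:2]=[CH2:8].C=CC(=O)[CH:1]=[CH2:3]>>C=CC(=O)[C@H:1]1[C@H:9](CC)[CH:5]=[CH:2][CH2:8][CH2:3]1`, where C8-C3 forms and C9-C1 forms. The endo ortho path makes the same two bonds and ends at `C=CC(=O)[C@@H:1]1[CH2:3][CH2:8][CH:2]=[CH:5][C@@H:9]1CC`. On the meta paths, C8-C1 forms and C9-C3 forms: the endo meta path ends at `C=CC(=O)[C@H]1CC=C[C@@H](CC)C1` and the exo meta path at `C=CC(=O)[C@H]1CC=C[C@H](CC)C1`. Within each pair the bonds are the same, and the paths go by the names endo and exo.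

Three things have to be known. What do the forming bonds look like at each transition state? How high is each barrier? Can the four barriers be told apart? At all four transition states the reacting atoms form a ring of six atoms, and in all four the ketone's carbonyl group is s-cis to the reacting double bond beside it. One convention comes next: bond orders are Wiberg bond orders in the IAO basis, at B3LYP-D3(BJ)/def2-SVP. The same two questions then go to each path in turn: how long are the new bonds, and how far has their bond order moved?

Begin with the exo ortho path. The optimised structure has C8-C3 at 2.00 Å and C9-C1 at 2.66 Å at the transition state of the exo ortho path, and the two forming bonds have made 35% of their change in bond order on average. How high does this structure lie? Here the energies enter, and energies are given in electronic energy at ωB97M-V/def2-TZVP//B3LYP-D3(BJ)/def2-SVP in the gas phase and a barrier is counted from the separated molecules, unless something else is named. The exo ortho path has a barrier of 14.7 kcal/mol in electronic energy above the separated molecules at ωB97M-V/def2-TZVP//B3LYP-D3(BJ)/def2-SVP in the gas phase on the exo ortho path.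

The endo ortho path makes the same bonds, so the same measurements are needed. Its optimised structure has C8-C3 at 2.03 Å and C9-C1 at 2.64 Å at the transition state of the endo ortho path, and the two forming bonds have made 34% of their change in bond order on average. This path comes to a barrier of 13.9 kcal/mol in electronic energy above the separated molecules at ωB97M-V/def2-TZVP//B3LYP-D3(BJ)/def2-SVP in the gas phase on the endo ortho path.

On the meta paths the ends join the other way round, and nothing can be carried over from the ortho pair. The endo meta path shows C8-C1 at 2.47 Å and C9-C3 at 2.08 Å at the transition state of the endo meta path, and the two forming bonds have made 35% of their change in bond order on average. It has a barrier of 14.7 kcal/mol in electronic energy above the separated molecules at ωB97M-V/def2-TZVP//B3LYP-D3(BJ)/def2-SVP in the gas phase on the endo meta path. The exo meta path shows C8-C1 at 2.47 Å and C9-C3 at 2.08 Å at the transition state of the exo meta path, and the two forming bonds have made 35% of their change in bond order on average. It has a barrier of 15.4 kcal/mol in electronic energy above the separated molecules at ωB97M-V/def2-TZVP//B3LYP-D3(BJ)/def2-SVP in the gas phase on the exo meta path.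

Can these barriers be told apart? Take the two endo paths. The barrier in electronic energy above the separated molecules at ωB97M-V/def2-TZVP//B3LYP-D3(BJ)/def2-SVP in the gas phase of the endo ortho path and that of the endo meta path lie 0.8 kcal/mol apart, which counts as about the same. The endo ortho path and the endo meta path lie too close to name a winner. Now the two ortho paths: the barrier in electronic energy above the separated molecules at ωB97M-V/def2-TZVP//B3LYP-D3(BJ)/def2-SVP in the gas phase of the exo ortho path and that of the endo ortho path lie 0.8 kcal/mol apart, which counts as about the same. Now the two exo paths: the barrier in electronic energy above the separated molecules at ωB97M-V/def2-TZVP//B3LYP-D3(BJ)/def2-SVP in the gas phase on the exo ortho path, 14.7 kcal/mol, and that on the exo meta path, 15.4 kcal/mol, are about the same. The series as a whole shows a range of 1.5 kcal/mol between the lowest and the highest value of the barrier in electronic energy above the separated molecules at ωB97M-V/def2-TZVP//B3LYP-D3(BJ)/def2-SVP in the gas phase in the series.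

What sets the transition states apart, then? Which new bond has come further on each path? At the transition state of the exo ortho path, C8-C3 is further along than C9-C1, and at the transition state of the endo ortho path, C8-C3 is further along than C9-C1. The meta pair needs the same check: C9-C3 is further along than C8-C1 at the transition state of the endo meta path, and C9-C3 is further along than C8-C1 at the transition state of the exo meta path. How do the four stand in synchronicity? In rising order of the synchronicity at the transition state: the endo ortho path, 0.57, and the exo ortho path, 0.59, about the same; the endo meta path, 0.71, and the exo meta path, 0.75, about the same. Where along the reaction do these structures stand? The transition state is early in all four paths. One question remains, and it concerns the products at the end of each path: what energy separates them from the starting molecules? In rising order of the reaction energy in electronic energy between the separate, relaxed molecules of the two sides at ωB97M-V/def2-TZVP//B3LYP-D3(BJ)/def2-SVP in the gas phase: the endo meta path, -45.6 kcal/mol, and the exo ortho path, -45.3 kcal/mol, and the exo meta path, -45.1 kcal/mol, and the endo ortho path, -44.7 kcal/mol, about the same.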